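`C/[N:4]=[CH:9]/[C:6](Oc1ccccc1)=[C:3](/C)[CH3:8]`

Right, let us look at what we have on the board. C6 carries a phenoxy group and sits next to C9, the imine carbon. N4 carries a methyl group and is doubly bonded to C9. C3 is doubly bonded to C6 and bears two methyl groups, and one of these, C8, holds the hydrogen H8. The step we want to think through is `C/[N:4]=[CH:9]/[C:6](Oc1ccccc1)=[C:3](/C)[CH3:8]>>C[NH:4]/[CH:9]=[C:6](/Oc1ccccc1)[C:3](C)=[CH2:8]`. Read across the arrow, H8-N4 forms and H8-C8 breaks. In the same drawing C8-C3 rises to a double bond, C3-C6 drops to a single bond, C6-C9 rises to a double bond and C9-N4 drops to a single bond. As drawn, from left to right, this step is a [1,5] sigmatropic shift of hydrogen from a methyl group, cis to the imine carbon and facing the lone pair of nitrogen, to the nitrogen of a 1-azadiene, giving a dienamine.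

From these structures alone, a forecaster would reason as follows. The forecaster reasoned that a hydrogen shift of this sort would pass through no intermediate, so the path should run in one stage through a single transition state. The forecaster mistook the C8 methyl group, which is allylic, for an unactivated one, and thought that breaking a strong carbon-hydrogen bond there would be the main cost of the barrier. It reasoned that nitrogen as the acceptor should lower that cost, and that the phenoxy group on C6 should help the developing enamine system. The forecaster argued that the product would trade a tetrasubstituted internal alkene for a terminal one, so the step should be close to thermoneutral or mildly uphill. A step of that kind should have its transition state central on the path. The forecaster pictured H8 being pulled out of the methyl group toward the ring centre before it would come close to N4. On that picture, the change in H8-C8 should run slightly ahead of the change in H8-N4.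

Now we follow the path from the reactant end. Unless something else is named, an energy here is an electronic energy at B3LYP-D3(BJ)/def2-SVP in the gas phase and a barrier is counted from the minimum at the reactant end of the path. Bond orders are Wiberg bond orders in the IAO basis. We keep our eyes on H8 between C8 and N4: 23% into the stretch of the path in which the bonds change, the electronic energy at B3LYP-D3(BJ)/def2-SVP in the gas phase stands at 18.2 kcal/mol above the minimum at the reactant end of the path; H8-N4 is 1.62 Å long (bond order 0.15), H8-C8 is 1.14 Å long (0.76). Where does the transition state lie? The transition state is reached at 43% of the stretch of the path in which the bonds change. The calculation gives a 31.2 kcal/mol barrier in electronic energy above the minimum at the reactant end of the path at ωB97M-V/def2-TZVP//B3LYP-D3(BJ)/def2-SVP in the gas phase. Beside it stands a 27.2 kcal/mol barrier in electronic energy above the minimum at the reactant end of the path at B3LYP-D3(BJ)/def2-SVP in the gas phase. The blind forecast of 33.0 kcal/mol for the barrier in electronic energy above the minimum at the reactant end of the path at B3LYP-D3(BJ)/def2-SVP in the gas phase came out 5.8 kcal/mol too high. Its place on the way comes next: the blind forecast that the transition state would be central holds: early or late is judged here by the bond orders: on average the two forming and breaking bonds have come 52% of their way at the transition state (early under 40%, late over 60%), which makes it central; the place on the way, in per cent of the stretch, is a second measure.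

Do H8-C8 and H8-N4 change together or one after the other? H8-C8 and H8-N4 are about equally far along at the transition state. As for the sequence, the blind forecast that H8-C8 would change before H8-N4 along the path stays open: the calculation does not settle it. The forecast that the path would run in one stage holds: along the path the bonds change in one stage.

We turn again to H8, N4 and C8: 76% into the stretch of the path in which the bonds change, the electronic energy at B3LYP-D3(BJ)/def2-SVP in the gas phase stands at 15.8 kcal/mol above the minimum at the reactant end of the path; H8-N4 is 1.03 Å long (bond order 0.80), H8-C8 is 1.81 Å long (0.09). The point at 76% of that stretch is not the path's end: its energy stands 11.1 kcal/mol above the minimum at the product end of the path. The calculation finds a reaction energy that comes to 4.7 kcal/mol in electronic energy between the minima at the two ends of the path at B3LYP-D3(BJ)/def2-SVP in the gas phase.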